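Here is the reaction you have in front of you: `C/[CH:5]=[N+:2](/C)[O-:8].C[C:9](C)=[N:6]C(F)(F)F>>C[C@@H:5]1[N:2](C)[O:8][N:6](C(F)(F)F)[C:9]1(C)C`. What sits on the reacting atoms? On the left, C5 carries a methyl group and one hydrogen, N2 carries a methyl group and a formal positive charge, and O8 carries a formal negative charge. On the right, C9 carries two methyl groups, and N6 carries a trifluoromethyl group.

As drawn, from left to right, this step is a 1,3-dipolar cycloaddition of a nitrone to an imine. This way round is one of two ways in which these two partners could add; calculation alone does not settle which way such partners take in an experiment.

Which bonds do you have to make? C5-C9 forms between the two carbons, and O8-N6 forms between the oxygen of one partner and the nitrogen of the other. What happens to the double bonds? C5-N2 drops to a single bond, and C9-N6 drops to a single bond. At the saddle point, the reacting atoms form a ring of five atoms, and the shape is exo. What do you find in the product? You find a new five-membered ring in which C5 is a stereocentre, C9 bears its two methyl groups between C5 and N6, and neither N2 nor O8 has a formal charge.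

Barriers from the separated molecules, in electronic energy, in the gas phase, on geometries optimised at B3LYP-D3(BJ)/def2-SVP. At M06-2X/def2-TZVP this step's barrier is 30.3 kcal/mol, at ωB97M-V/def2-TZVP 28.4 kcal/mol: a move by -1.9 kcal/mol. Computed alike, 65 steps of its class show a median move of -0.7 kcal/mol; between -1.1 kcal/mol and -0.3 kcal/mol fall eight of ten moves: this step lies under the lower end of that span. The barrier at ωB97M-V/def2-TZVP of a next step computed alike is estimated by its barrier at M06-2X/def2-TZVP with the class's median added, give or take 0.4 kcal/mol: no fewer than eight of ten counted steps lay within the allowance. This step's own two misses: 1.9 kcal/mol with nothing added, 1.2 kcal/mol with the median added (29.6 kcal/mol against 28.4 kcal/mol); the second is outside the allowance. None of the 65 steps counted is this step.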